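How high is the barrier of this step, and how far does the number differ from one level of theory to the next?

Let us begin with what the drawing itself tells you: `N=[CH2:7].C[NH:5][CH:3]=O>>[H]/N=[CH:7]/[NH:5]C.O=[CH2:3]`. On the left, C7 carries H7 and a second hydrogen, and a double bond joins it to an unlabelled nitrogen. In the other molecule, C3 bears a doubly bonded oxygen and a hydrogen of its own, and it is joined to N5, which carries a methyl group. Now read across the arrow. C7-H7 breaks and N5-C3 breaks; C3-H7 forms and N5-C7 forms. So H7 passes from C7 to C3, while N5 with its methyl group passes from C3 to C7. C3 ends up in `[CH2:3]=O`, and C7 ends up in `[H]/N=[CH:7]/[NH:5]C`, with its carbon-nitrogen double bond still in place. At the saddle point, the reacting atoms C3, H7, C7 and N5 form a ring of four atoms.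

That much comes from the drawing; the energies need a calculation. The saddle point and the minima on both sides were optimised at B3LYP-D3(BJ)/def2-SVP, and every other level here is a single point on those geometries. Three questions are open. How high is the barrier? What is the energy of reaction? And how far do these numbers differ at another level?

Barriers are counted from the separated molecules; unless something else is named they are given in electronic energy, in the gas phase, at B3LYP-D3(BJ)/def2-SVP. The geometry's own level gives a barrier of 61.2 kcal/mol in electronic energy above the separated molecules at B3LYP-D3(BJ)/def2-SVP in the gas phase. Next comes a reaction energy in electronic energy between the separate, relaxed molecules of the two sides at B3LYP-D3(BJ)/def2-SVP in the gas phase that comes to 10.4 kcal/mol.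

Now take B3LYP/def2-SVP, a single point on those geometries. For this step the calculation finds a barrier of 66.0 kcal/mol in electronic energy above the separated molecules at B3LYP/def2-SVP//B3LYP-D3(BJ)/def2-SVP in the gas phase. Beside it stands a reaction energy in electronic energy between the separate, relaxed molecules of the two sides at B3LYP/def2-SVP//B3LYP-D3(BJ)/def2-SVP in the gas phase that comes to 10.7 kcal/mol. Set against B3LYP-D3(BJ)/def2-SVP, B3LYP/def2-SVP//B3LYP-D3(BJ)/def2-SVP raises the barrier, counted from the separated molecules, by 4.8 kcal/mol, both in electronic energy in the gas phase.

What about ωB97M-V/def2-TZVP, which has another functional and another basis set? Here the step has a barrier of 66.0 kcal/mol in electronic energy above the separated molecules at ωB97M-V/def2-TZVP//B3LYP-D3(BJ)/def2-SVP in the gas phase. With it comes a reaction energy in electronic energy between the separate, relaxed molecules of the two sides at ωB97M-V/def2-TZVP//B3LYP-D3(BJ)/def2-SVP in the gas phase that comes to 9.8 kcal/mol. Set against B3LYP-D3(BJ)/def2-SVP, ωB97M-V/def2-TZVP//B3LYP-D3(BJ)/def2-SVP raises the barrier, counted from the separated molecules, by 4.8 kcal/mol, both in electronic energy in the gas phase.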